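I begin with what the forecaster had. It saw the structures, the bonds that change, the level and the medium. It saw no number of the calculation. Here is the step as drawn: `CC(C)(C)OC(=O)[CH:7]=[N+:2]=[N-:1].FC(F)(F)C[C:6]#[CH:5]>>CC(C)(C)OC(=O)[C@H:7]1[N:2]=[N:1][C:6](CC(F)(F)F)=[CH:5]1`.

The step drawn here, read from left to right, is a 1,3-dipolar cycloaddition of a diazo compound to an alkyne.

Partner A is `CC(C)(C)OC(=O)[CH:7]=[N+:2]=[N-:1]`, which bears N1, N2 and C7, and partner B is `[CH:5]#[C:6]CC(F)(F)F`, which bears C5 and C6.

I read the drawing. C7 carries the ester group and one hydrogen. C5 is the terminal alkyne carbon. C6 carries a methylene, and that methylene carries the trifluoromethyl group. Partner A has a formal plus on N2 and a formal minus on N1. The product has neither.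

Now the bonds. C7-C5 forms. N1-C6 forms. That closes a ring of five atoms: C7, N2, N1, C6 and C5. C7-N2 drops to a single bond. C5-C6 drops to a double bond.

Next I retell the forecast. The forecaster reasoned that the ester group would pull electron density out of the carbon end of partner A. It thought the alkyne would be only weakly activated. The forecaster concluded that these two features would set the height of the barrier. It also reasoned that such mismatched partners should pass through an early transition state. The forecaster expected C7-C5 to be the shorter forming bond at that point. It expected N1-C6 to stay the longer one. It pictured a structure closer to the reactants than to the product.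

Now I turn to the calculation. The path runs in one stage. The saddle point has a single imaginary frequency of 490i cm-1.

I take the carbon end. The optimised structure has a C7-C5 distance of 2.22 Å at the transition state. The forecast of 2.25 Å for C7-C5 was 0.03 Å too long, which counts as a hit.

I move to the nitrogen end. Here the same structure has an N1-C6 distance of 2.25 Å. The forecast of 2.45 Å for N1-C6 was 0.20 Å too long.

Both contacts end as real bonds, with a C7-C5 distance of 1.49 Å at the product end of the path and an N1-C6 distance of 1.43 Å.

Distances are settled. How far have the bonds come? The bond orders are of Wiberg's kind, in the IAO basis and the charges are IAO charges, at B3LYP-D3(BJ)/def2-SVP. The bond order of C7-C5 at the transition state, 0.32, and that of N1-C6, 0.28, are about the same. The bonds that the partners bring show a C7-N2 bond order of 1.26 at the transition state, a C5-C6 bond order of 2.53 and an N2-N1 bond order of 2.30. C7-C5 has covered 31% of the way to its product bond order, and N1-C6 has covered 26% of the way to its product bond order. On average the two forming bonds stand at 28% of their change in bond order. The step carries a synchronicity of 0.90 at the transition state. The blind forecast that the transition state would be early holds: the transition state is early.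

I stay with the saddle point and look at its motion. C7-C5 makes up 60% of the stretching of the two forming bonds in the imaginary mode, and N1-C6 makes up 40% of the stretching of the two forming bonds in the imaginary mode.

Now the orbitals of the separate partners. The gap from the HOMO of partner B to the LUMO of partner A at B3LYP-D3(BJ)/def2-SVP, 6.0 eV, is smaller than the gap from the HOMO of partner A to the LUMO of partner B at B3LYP-D3(BJ)/def2-SVP, 7.2 eV.

Charge moves as well. Partner A has given up 0.07 e of charge at the transition state, and partner B has taken up 0.07 e of charge at the transition state.

That leaves the energies. Energies are given in free energy (harmonic, 1 M) at ωB97X-D/def2-TZVP//B3LYP-D3(BJ)/def2-SVP in the gas phase and a barrier is counted from the complex of the two partners, unless something else is named. The whole step comes to a reaction energy of -35.9 kcal/mol between the minima at the two ends of the path, in free energy (harmonic, 1 M) at ωB97X-D/def2-TZVP//B3LYP-D3(BJ)/def2-SVP in the gas phase.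

One question remains: how high is the saddle?

Keeping the structures of the saddle point and of the minima on both sides as B3LYP-D3(BJ)/def2-SVP gave them, the barrier in free energy (harmonic, 1 M) above the complex of the two partners in the gas phase is 23.5 kcal/mol at B3LYP-D3(BJ)/def2-SVP, 22.3 kcal/mol at B3LYP-D3(BJ)/6-31G(d), 24.8 kcal/mol at ωB97M-V/def2-TZVP, 26.5 kcal/mol at ωB97X-D/def2-SVP and 27.5 kcal/mol at ωB97X-D/def2-TZVP. The blind forecast of 23.0 kcal/mol for the barrier in free energy (harmonic, 1 M) above the complex of the two partners at ωB97X-D/def2-TZVP//B3LYP-D3(BJ)/def2-SVP in the gas phase was 4.5 kcal/mol too low.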